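`CS(=O)(=O)n1[cH:4][cH:5][cH:9][cH:7]1.c1coc([CH:1]=[O:8])n1`

I start with what sits where. The pyrrole nitrogen carries a methylsulfonyl group, and that nitrogen is bonded to both C4 and C7. C5 and C9 are the ring carbons between them, each with one hydrogen. On the other molecule, C1 is an aldehyde carbon, double-bonded to O8. It hangs on the oxazole ring at the carbon between that ring's oxygen and nitrogen. The step as drawn is `CS(=O)(=O)n1[cH:4][cH:5][cH:9][cH:7]1.c1coc([CH:1]=[O:8])n1>>CS(=O)(=O)N1[C@H:4]2[CH:5]=[CH:9][C@@H:7]1[O:8][C@@H:1]2c1ncco1`.

I read the changes off the drawing. C4-C1 forms. C7-O8 forms. C1-O8 drops to a single bond. C4-C5 drops to a single bond, C9-C7 drops to a single bond, and C5-C9 rises to a double bond. C4 and C7 stay joined through the nitrogen, through C5 and C9, and through C1 and O8, so the product has two bridgeheads.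

As drawn, from left to right, this step is a hetero-Diels-Alder reaction of a diene with a heterodienophile.

What would a forecaster make of this from the structures alone? The forecaster reasoned that the step would destroy the aromatic ring of the pyrrole. It reasoned that the sulfonyl group would lower that penalty somewhat. It thought the same group would make the diene less nucleophilic. It judged the exchange of a carbon-oxygen double bond for a carbon-oxygen and a carbon-carbon single bond to be a poor trade. It expected the oxazole ring to activate the carbonyl a little. The forecaster concluded that the new bonds would just outweigh the lost ring.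

Now I need an energy. What follows is electronic energy at ωB97M-V/def2-TZVP on geometries from B3LYP-D3(BJ)/def2-SVP in the gas phase, with each barrier counted from the separated molecules, wherever nothing else is named. The saddle point stands at a 23.9 kcal/mol barrier above the separated molecules, in electronic energy at ωB97M-V/def2-TZVP//B3LYP-D3(BJ)/def2-SVP in the gas phase. The blind forecast of 30.0 kcal/mol for the barrier in electronic energy above the separated molecules at ωB97M-V/def2-TZVP//B3LYP-D3(BJ)/def2-SVP in the gas phase was 6.1 kcal/mol too high.

I go through the other kinds of energy, one at a time. Zero-point energy is the vibrational energy that every molecule keeps even in its lowest state. Including it, I get a 25.7 kcal/mol barrier above the separated molecules, in electronic energy with zero-point energy at ωB97M-V/def2-TZVP//B3LYP-D3(BJ)/def2-SVP in the gas phase. Enthalpy is next, and I write down a 24.9 kcal/mol barrier above the separated molecules, in enthalpy at ωB97M-V/def2-TZVP//B3LYP-D3(BJ)/def2-SVP in the gas phase. Free energy comes then, with harmonic modes at the start: I have a 39.5 kcal/mol barrier above the separated molecules, in free energy (harmonic, 1 atm) at ωB97M-V/def2-TZVP//B3LYP-D3(BJ)/def2-SVP in the gas phase. The low modes after Grimme give a 40.2 kcal/mol barrier above the separated molecules, in free energy (low modes after Grimme, 1 atm) at ωB97M-V/def2-TZVP//B3LYP-D3(BJ)/def2-SVP in the gas phase.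

Next I change the standard state. The harmonic treatment there gives a 37.6 kcal/mol barrier above the separated molecules, in free energy (harmonic, 1 M) at ωB97M-V/def2-TZVP//B3LYP-D3(BJ)/def2-SVP in the gas phase. With the low modes after Grimme, I settle on a 38.4 kcal/mol barrier above the separated molecules, in free energy (low modes after Grimme, 1 M) at ωB97M-V/def2-TZVP//B3LYP-D3(BJ)/def2-SVP in the gas phase.

Now for where the step leads. The path ends on a reaction energy that comes to 14.6 kcal/mol between the minima at the two ends of the path, in electronic energy at ωB97M-V/def2-TZVP//B3LYP-D3(BJ)/def2-SVP in the gas phase. I also hold a reaction energy that comes to 23.1 kcal/mol between the minima at the two ends of the path, in electronic energy at B3LYP-D3(BJ)/def2-SVP in the gas phase. I finish with a reaction energy that comes to 6.6 kcal/mol between the separate, relaxed molecules of the two sides, in electronic energy at ωB97M-V/def2-TZVP//B3LYP-D3(BJ)/def2-SVP in the gas phase. The blind forecast of -3.0 kcal/mol for the reaction energy in electronic energy between the separate, relaxed molecules of the two sides at ωB97M-V/def2-TZVP//B3LYP-D3(BJ)/def2-SVP in the gas phase was 9.6 kcal/mol too low.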